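Question: for the addition of an amidine carbon-nitrogen bond across an internal alkene, estimate from the structures alone the barrier, the lengths of the two forming bonds at the saddle point and the position of that saddle point, then set each estimate against the calculation.

The forecaster thought at once of a four-centre transfer carried out in one motion. It reasoned that such a process would enjoy no orbital advantage. The forecaster argued that the alkene pi bond and the amidine sigma bond would both have to be given up to a great extent before the new bonds could pay anything back, so the barrier should be very high. The forecaster reasoned further that the amino lone pair would lend extra strength to the bond from the amidine carbon to the amino nitrogen, and that this extra strength would be lost on the way up. The forecaster judged that the alkene would profit little from its weakly polar partner. On geometry, the forecaster expected the forming carbon-carbon contact to be the longer of the two new contacts, because it thought that carbon-carbon bonding would develop later and would be longer at equilibrium. The forecaster assumed a reaction energy near zero, so the saddle point should lie in the middle of the path.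

Now the structures as drawn. The whole step is `C/[CH:7]=[CH:3]/C.[H]/N=[C:2](/C)[NH2:8]>>[H]/N=[C:2](/C)[C@@H:3](C)[C@H:7](C)[NH2:8]`. To fix the names, partner A is `[H]/N=[C:2](/C)[NH2:8]`, which bears C2 and N8, and partner B is `C/[CH:7]=[CH:3]/C`, which bears C3 and C7. In partner A, C2 carries a methyl group, the imine nitrogen and the amino nitrogen N8. In partner B, C3 and C7 each carry one methyl group and one hydrogen. Two bonds form: C2-C3 forms, and N8-C7 forms. One bond breaks: C2-N8 breaks. C7-C3 drops to a single bond. The amino group therefore ends up on C7, and the imine carbon on C3. The reacting atoms C2, N8, C7 and C3 make up a ring of four atoms at the transition state, and the path has a single stage.

The geometry of that ring comes next, starting with the carbon-carbon contact. The optimised saddle point has C2-C3 at 2.04 Å at the transition state, against C2-C3 at 1.53 Å at the product end of the path. The blind forecast of 2.15 Å for C2-C3 at the transition state is 0.11 Å longer than the calculated value and counts as a hit. For the contact between nitrogen and carbon, the same structure shows N8-C7 at 1.82 Å, and the path ends with N8-C7 at 1.46 Å at the product end of the path. On this second distance, the blind forecast of 2.02 Å for N8-C7 at the transition state is 0.20 Å longer than the calculated value. The bond that has to go starts with C2-N8 at 1.38 Å at the reactant end of the path and is found with C2-N8 at 1.56 Å at the transition state.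

How far has each bond come? A convention is needed here: by bond order is meant the Wiberg bond order in the IAO basis, by charge the IAO charge, at B3LYP-D3(BJ)/def2-SVP. Among the forming bonds, C2-C3 has made 44% of its change in bond order at the transition state, and N8-C7 has made 56% of its change in bond order. For the breaking bond, C2-N8 has made 29% of its change in bond order. It lags behind both forming bonds, so the forecaster's guess that the amidine sigma bond would be largely given up first does not hold. The alkene bond keeps a bond order of 1.20 for C7-C3. Over the whole set, on average the three forming and breaking bonds stand at 43% of their change in bond order, and the analysis assigns a synchronicity of 0.84 at the transition state. As to where the saddle point lies on the path, the blind forecast that the transition state would be central holds: the saddle point is central.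

What does the climb cost? The convention for energies: unless something else is named, an energy here is an electronic energy at ωB97M-V/def2-TZVP on geometries from B3LYP-D3(BJ)/def2-SVP in the gas phase, and a barrier is counted from the separated molecules. At the level of the geometries the calculation finds a 58.4 kcal/mol barrier in electronic energy above the separated molecules at B3LYP-D3(BJ)/def2-SVP in the gas phase. Split between the two molecules, the 28.9 kcal/mol of electronic energy to distort partner A, the 18.9 kcal/mol of electronic energy to distort partner B and the electronic interaction energy of 10.6 kcal/mol between them add up to the barrier of 58.4 kcal/mol in electronic energy above the separated molecules at B3LYP-D3(BJ)/def2-SVP in the gas phase. The single-point energy on the same geometry yields a 62.7 kcal/mol barrier in electronic energy above the separated molecules at ωB97M-V/def2-TZVP//B3LYP-D3(BJ)/def2-SVP in the gas phase. Against that number, the blind forecast of 56.0 kcal/mol for the barrier in electronic energy above the separated molecules at ωB97M-V/def2-TZVP//B3LYP-D3(BJ)/def2-SVP in the gas phase lies 6.7 kcal/mol under the calculated value.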